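Take the ring of four reacting atoms at the saddle point, and read it off the reaction as drawn: `[H]/N=[C:3](/[O:1][CH:8]=C)[N:2](N)O>>N=[C:3]=[O:1].C=[CH:8][N:2](N)O`. The steps classed with this one are steps that start from one molecule, taken from two public data sets and computed anew; they share one pattern of bonds with it: a carbon-nitrogen bond forms, a carbon-nitrogen bond breaks, a carbon-oxygen bond breaks and a carbon-oxygen single bond becomes a double bond. Membership goes by the changing bonds and by which of them share an atom, not by what else the molecule bears; the largest member has 10 non-hydrogen atoms.

The four atoms in this step are N2, C3, O1 and C8. What does the reactant look like around them? It is one molecule built on C3, a carbon with a double bond to an imino nitrogen and single bonds to O1 and N2. O1 links C3 to C8, and C8 is the inner carbon of a vinyl group, with one hydrogen and a double bond to a methylene end. N2 carries an amino group and a hydroxyl group beside its bond to C3. Which bonds change? The C8-O1 bond breaks and the N2-C3 bond breaks. The N2-C8 bond forms, and C3-O1 rises to a double bond. What do you have at the end? Two molecules. One is `N=[C:3]=[O:1]`, where C3 now bears two double bonds and nothing else. The other is `C=[CH:8][N:2](N)O`, where N2 now bears the vinyl group.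

B3LYP-D3(BJ)/def2-SVP, gas phase, for energies, geometries and harmonic frequencies alike; in this class one molecule passes through the saddle point, and both barriers count from the minimum at the reactant end of the path. To the electronic barrier is added the change in zero-point energy, the energy that a molecule's vibrations keep even at absolute zero. In electronic energy the barrier is 52.0 kcal/mol, with zero-point energy 49.8 kcal/mol: this step's correction comes to -2.2 kcal/mol. The class is counted over 123 steps: their median correction is -1.9 kcal/mol, and four in five of them fall between -2.9 kcal/mol and -1.2 kcal/mol; the step told here lies inside that range. On a further step of the class take 1.9 kcal/mol off the electronic barrier and keep a margin of 1.0 kcal/mol: that held in at least four of five counted steps. Tried on this step: 52.0 kcal/mol with 1.9 kcal/mol taken off comes to 50.1 kcal/mol; the calculation gives 49.8 kcal/mol: 0.3 kcal/mol off, inside the margin.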